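What can be read off the structures before any energy is asked for? The reactant `C[c:9]1[n:2][cH:7][cH:6][o:4]1` is a five-membered ring. C9 carries a methyl group and sits between N2 and O4. C7 is bonded to N2, C6 is bonded to O4, and C6 and C7 are bonded to each other, each bearing one hydrogen. The product `C[C:9]([N:2]1[CH:7]=[CH:6]1)=[O:4]` is a three-membered ring of N2, C7 and C6, with an acetyl group on N2.

Which bonds must change to get from one to the other? C6-O4 breaks, and C6-N2 forms. O4 stays on C9 and ends as the oxygen of a carbonyl group, so C9-O4 rises to a double bond. C9-N2 drops to a single bond. The methyl group on C9 takes no part in the bonding changes as drawn.

What has to be fixed before a barrier can be quoted at all? The convention comes before any number: energies are given in electronic energy at B3LYP-D3(BJ)/def2-SVP in the gas phase, unless something else is named, and a barrier is counted from the minimum at the reactant end of the path. The saddle point and the minima on both sides were optimised at B3LYP-D3(BJ)/def2-SVP, and every other level is a single point on those structures.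

Three things are then open. What does the dispersion term do to the barrier of this step? What does going to each of the other levels do to it? And how high is the barrier at each of them?

The dispersion term is taken up at the start, and here at B3LYP-D3(BJ)/def2-SVP, in electronic energy, the D3(BJ) dispersion term moves the barrier, counted from the minimum at the reactant end of the path, by 0.4 kcal/mol, which counts as about the same.

What of a change of level that touches the basis set as well? For the next level in the sequence, set against B3LYP-D3(BJ)/def2-SVP, M06-2X/def2-TZVP//B3LYP-D3(BJ)/def2-SVP raises the barrier, counted from the minimum at the reactant end of the path, by 4.8 kcal/mol, both in electronic energy in the gas phase.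

And the remaining one? In that case, set against B3LYP-D3(BJ)/def2-SVP, ωB97M-V/def2-TZVP//B3LYP-D3(BJ)/def2-SVP raises the barrier, counted from the minimum at the reactant end of the path, by 2.9 kcal/mol, both in electronic energy in the gas phase.

With the shifts stated, the barriers themselves can be set out in the same order of levels. For the opening of the five-membered ring and the closing of the three-membered one, keeping the structures of the saddle point and of the minima on both sides as B3LYP-D3(BJ)/def2-SVP gave them, the barrier in electronic energy above the minimum at the reactant end of the path in the gas phase is 92.4 kcal/mol at B3LYP-D3(BJ)/def2-SVP, 92.8 kcal/mol at B3LYP/def2-SVP, 97.2 kcal/mol at M06-2X/def2-TZVP and 95.4 kcal/mol at ωB97M-V/def2-TZVP.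

How does the product end of the path stand against the reactant end? At the geometry's own level the calculation finds a reaction energy in electronic energy between the minima at the two ends of the path at B3LYP-D3(BJ)/def2-SVP in the gas phase that comes to 75.9 kcal/mol. The single points with the dispersion term left out yield a reaction energy in electronic energy between the minima at the two ends of the path at B3LYP/def2-SVP//B3LYP-D3(BJ)/def2-SVP in the gas phase that comes to 76.1 kcal/mol. Next comes a reaction energy in electronic energy between the minima at the two ends of the path at M06-2X/def2-TZVP//B3LYP-D3(BJ)/def2-SVP in the gas phase that comes to 72.4 kcal/mol. The sequence closes with a reaction energy in electronic energy between the minima at the two ends of the path at ωB97M-V/def2-TZVP//B3LYP-D3(BJ)/def2-SVP in the gas phase that comes to 73.3 kcal/mol.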